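On the ring of `O=c1o[cH:7][cH:5][cH:4][cH:9]1`, C9 stands next to the carbonyl carbon and C7 next to the ring oxygen; on the alkene `CN(C)/[CH:8]=[CH:1]/C#N`, C8 bears the dimethylamino group and C1 the cyano group. The product side is drawn as `CN(C)[C@H:8]1[C@H:9]2C(=O)O[C@H:7]([CH:5]=[CH:4]2)[C@@H:1]1C#N`. As drawn, from left to right, this step is a Diels-Alder reaction of a 2-pyrone with an alkene.

The pyrone is a six-membered ring of five carbons and one oxygen, and it is drawn with double bonds at C5-C7 and C9-C4. Its partner is an open chain whose double bond joins C8 and C1. Two bonds form, C9-C8 and C7-C1. The carbon bearing the dimethylamino group is thereby joined to the ring carbon beside the carbonyl carbon, and the carbon bearing the cyano group to the ring carbon beside the ring oxygen. C5-C7, C9-C4 and C8-C1 each drop to a single bond, while C4-C5 rises to a double bond. The product is a bridged bicycle with C7 and C9 as bridgeheads. Three bridges of two atoms join them: the carbonyl carbon with the ring oxygen, C4 with C5, and C8 with C1. C1, C7, C8 and C9 each carry one hydrogen, and all four are drawn as stereocentres.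

The geometries come from B3LYP-D3(BJ)/def2-SVP and stay the same at both levels; reaction energies are differences between the separate, relaxed molecules of the two sides; all energies are electronic energies in the gas phase. This step's reaction energy is -12.4 kcal/mol at M06-2X/def2-TZVP and -17.0 kcal/mol at ωB97M-V/def2-TZVP; the shift is -4.6 kcal/mol. In this class, with 317 steps counted, the median shift is -4.1 kcal/mol and eight of ten fall between -4.7 kcal/mol and -3.5 kcal/mol; among those counted, this step lies inside that span. For a further step in this class, the class's rule gives that step's reaction energy at ωB97M-V/def2-TZVP as the one at M06-2X/def2-TZVP less 4.1 kcal/mol, allowing 0.6 kcal/mol, as far as that span reaches from the median; the margin is on the shift between the two levels alone, not on how accurate either level is. On this step: -12.4 kcal/mol less 4.1 kcal/mol gives -16.5 kcal/mol; at ωB97M-V/def2-TZVP the calculation gives -17.0 kcal/mol, 0.5 kcal/mol away, inside the margin.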